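`[Ni:5](<-[C:4]1N(c2c(C)cc(cc2C)C)C=CN1c1c(cc(cc1C)C)C)([CH2:2][CH2:3]c1cc2c(cn[nH]2)c([C@@H](O)Cc2ccccc2)c1)[Cl:6]`

The organic partner is an ethyl chain held on the metal at its end carbon: C2 carries Ni5, and the neighbouring C3 carries H3 and an indazole ring. That ring system fuses a six-membered carbon ring to a five-membered ring with adjacent nitrogens, one of them bearing hydrogen, and its six-membered part holds a side chain in which a stereocentre carries a hydroxyl group and a benzyl group. The step reads: `[Ni:5](<-[C:4]1N(c2c(C)cc(cc2C)C)C=CN1c1c(cc(cc1C)C)C)([CH2:2][CH2:3]c1cc2c(cn[nH]2)c([C@@H](O)Cc2ccccc2)c1)[Cl:6]>>[NiH:5]<-1([Cl:6])(<-[CH:3](=[CH2:2]1)c1cc(c2c([nH]nc2)c1)[C@H](Cc1ccccc1)O)<-[C:4]1N(c2c(cc(cc2C)C)C)C=CN1c1c(C)cc(cc1C)C`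

What happens here is the loss of a beta hydrogen from a nickel alkyl to the metal. The ligands on Ni5 at the start include a dimesityl imidazolylidene carbene and chloride. The neural network potential OrbMol v2 supplied the energies and structures. Across the drawing the indazole, the side chain with its hydroxyl group and both aryl rings of the carbene keep their atoms as they stand. In the drawing Ni5-H3 forms, and C3-H3 breaks; C3 joins Ni5 as part of the bound alkene.

The drawing leaves several matters open. Does anything tie H3 to the metal before the step begins? The drawing leaves it out, but at the start H3 and C3 are already held by Ni5, an agostic contact. Which ligands lie across the metal from one another, and does another arrangement come into play? On Ni5, C2 lies opposite C4 at the start and the former H3 opposite Cl6 at the end; rearranged forms were left out. What spin state do the structures carry? All three points were computed with paired spins, as a singlet.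

The lengths at the three points now give the shape. The contact around H3 comes first. C3-H3 is 1.23 Å at the outset, and at the outset Ni5-C3 stands at 2.10 Å. At the outset the angle C3-H3-Ni5 measures 95°. How far has H3 gone over to the metal? At the top Ni5-H3 is 1.45 Å; it is 1.60 Å at the outset and 1.44 Å at the finish. What of the bond that H3 leaves? No length is given for C3-H3 in the transition structure, where the method is less certain. The carbon frame of the chain comes next. Ni5-C2 is 1.89 Å at the outset and 2.00 Å at the top, and at the outset C2-C3 is 1.47 Å, at the top 1.39 Å, at the finish 1.36 Å. The other ligands complete the set on the metal. Ni5-C4 is 1.96 Å at the outset, 1.91 Å at the top and 1.87 Å at the finish, and Ni5-Cl6 is 2.18 Å at the outset, 2.23 Å at the top and 2.27 Å at the finish.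

The energies come last, and their footing needs stating. OrbMol v2 approximates ωB97M-V/def2-TZVPD, and a small network taught at this level on like steps corrected the electronic energies. The electronic energies include no zero-point energy, while a hydrogen moves in this step. Numbers mean gas-phase electronic energy, measured from the first minimum. The step passes over a barrier of 2.4 kcal/mol. The barrier comes from a single initial conformer. The end lies at 0.1 kcal/mol against the start, which counts as level. One remark on this profile closes the case. In one direction, forward or back, the barrier lies near the error of the method.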